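`CC[S+:2]([CH2:1][CH3:9])[CH-:8]c1ccc(Cl)cc1`

Which bonds have to change in this step? You have to make H9-C8, and you have to break H9-C9 and C1-S2. Start from the reaction as drawn: `CC[S+:2]([CH2:1][CH3:9])[CH-:8]c1ccc(Cl)cc1>>[CH2:9]=[CH2:1].CC[S:2][CH2:8]c1ccc(Cl)cc1`. As drawn, from left to right, this step is an alpha',beta elimination of a free sulfonium ylide over five centres, the ylide carbon taking the beta hydrogen, giving an alkene and a sulfide. What is the reactant? It is a sulfonium ylide with three carbons on sulfur: S2 carries a formal positive charge, and C8, bonded to it, carries a formal negative charge. What sits on C8? One hydrogen and a chlorophenyl ring, with the chlorine para to C8. The two other groups on S2 are ethyl groups, and one of them reacts: C1 is its methylene carbon, bonded to S2, and C9 is its methyl carbon, which bears H9. Which atoms are the five centres? H9, C9, C1, S2 and C8, linked in that order as a chain, and H9 passes from C9 to C8. What is new on the right? C9-C1 rises to a double bond in ethene, and C8 is now a neutral methylene carbon, with the former H9 as its new hydrogen, between S2 and the ring, while S2 is the neutral sulfur of a sulfide. Counted from the reactant at its lowest located minimum: electronic energies, gas phase, geometries from B3LYP-D3(BJ)/def2-SVP throughout. This step's barrier reads 14.7 kcal/mol at B3LYP/def2-SVP and 13.6 kcal/mol at B3LYP-D3(BJ)/def2-SVP, a move by -1.1 kcal/mol. The moves of 62 steps computed alike in its class have the median +0.2 kcal/mol; between -0.9 kcal/mol and +0.8 kcal/mol fall eight of ten moves: this step lies under the lower end of that span. A small median move, +0.2 kcal/mol: the allowance is what to mind; for a next step computed alike expect the barrier at B3LYP-D3(BJ)/def2-SVP within 1.1 kcal/mol of its barrier at B3LYP/def2-SVP plus the class's median: no fewer than eight of ten counted steps lay within the allowance. With no median added, this step's two barriers, 14.7 kcal/mol and 13.6 kcal/mol, are 1.1 kcal/mol apart; the class's median added gives a sum of 14.9 kcal/mol, 1.3 kcal/mol away: outside the allowance; on this step the median added makes the miss larger, not smaller. This step is not among the 62 steps counted. On the same geometries the more reliable ωB97M-V/def2-TZVP gives this step a barrier of 23.3 kcal/mol.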